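You begin with the groups in `C[C:5](C)([CH:2]=O)[CH:6](N)[NH2:4]>>C[C:5](C)=[CH:6]N.O=[CH:2][NH2:4]`: C5 bears two methyl groups, C2 is an aldehyde carbon and C6 bears two amino groups. What changes in this step is this: a carbon-nitrogen bond forms, a carbon-carbon bond breaks, a carbon-nitrogen bond breaks and a carbon-carbon single bond becomes a double bond; the class of this step holds steps that start from one molecule, taken from two public data sets and computed anew, that share one pattern of such changes with it. The class takes in which changing bonds share an atom and leaves out all else in a structure; in size the members go up to 10 non-hydrogen atoms. What does the reactant look like around those atoms? C2, C5 and C6 stand in a chain with C5 in the middle, a carbon with four carbon neighbours and no hydrogen. C2 bears a doubly bonded oxygen and one hydrogen. C6 bears one hydrogen, and the nitrogen of one of its amino groups is N4. Which bonds break? C5-C2 breaks and C6-N4 breaks. Which bond is new? N4-C2 forms, joining that nitrogen to the aldehyde carbon. What of C5-C6? That bond rises to a double bond. What do the reacting atoms make at the saddle point? C2, C5, C6 and N4 form a ring of four atoms there. What comes out? Two molecules: `[NH2:4][CH:2]=O`, where C2 now bears N4 beside its oxygen, and `C[C:5](C)=[CH:6]N`, where C5 and C6 are the two ends of the new double bond and C6 bears the one remaining amino group. The two barriers are taken from the minimum at the reactant end of the path; one level serves throughout, B3LYP-D3(BJ)/def2-SVP in the gas phase, for geometries and harmonic frequencies too; in this class one molecule passes through the saddle point. The energy that vibrations keep at absolute zero, the zero-point energy, differs between starting point and saddle point: that difference is added to the electronic barrier. The electronic barrier of this step, 40.6 kcal/mol, becomes 39.5 kcal/mol with zero-point energy: the correction amounts to -1.1 kcal/mol. Four in five of 387 counted steps of the class show a correction from -3.4 kcal/mol to -1.6 kcal/mol, median -2.6 kcal/mol; this step's correction lies over that range. To estimate a further step of this class, take 2.6 kcal/mol off its electronic barrier and expect to be within 1.0 kcal/mol, as for at least four in five counted steps. Checked on this step itself: 38.0 kcal/mol from the rule, 39.5 kcal/mol from the calculation, a distance of 1.5 kcal/mol, outside the margin.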